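Which bonds change in the step `C[Si-:5](C)[S@@H+:1]CC1CCC1>>C[SiH:5](C)[S:1]CC1CCC1`, between which named atoms, and what stands at those atoms on each side?

The step drawn here, read from left to right, is a shift of a hydrogen from sulfur to silicon in the Lewis adduct of a silylene with a single thiol molecule, the second half of the insertion into the S-H bond, computed in the gas phase.

The bond Si5-H1 forms and the bond S1-H1 breaks, and H1 passes from S1 to Si5. In the reactant, the adduct, S1 carries a formal positive charge and three bonds: to Si5, to H1 and to a methylene carbon. That methylene carbon is attached to a four-membered carbon ring. Si5 carries a formal negative charge and three bonds: to S1 and to two methyl groups. It bears no hydrogen. The product is a neutral silyl thioether with no formal charges. In it, Si5 has four bonds, the new one to the former H1 among them, and S1 has two, to Si5 and to the methylene carbon.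

The structures are the gas-phase ones throughout, and a solvent model is laid on them in single-point calculations; a barrier is counted from the reactant at its lowest located minimum; one level serves throughout, B3LYP-D3(BJ)/def2-SVP, and the energies are electronic. From the gas phase to a conductor-like polarizable continuum model of acetonitrile this step's barrier goes from 11.0 kcal/mol to 14.2 kcal/mol: the change of medium shifts the barrier by +3.2 kcal/mol. Across the 141 steps counted in this class, eight of ten shifts lie from +2.8 kcal/mol to +4.6 kcal/mol, around a median of +3.7 kcal/mol; this step is one of the counted; it lies within that span. Should a further step of the class come up, to get the barrier in the conductor-like model of acetonitrile, add 3.7 kcal/mol to the one in the gas phase, the margin being 0.9 kcal/mol, the span's greatest distance from the median; no error of a continuum model is in that margin, only the spread of the shift. This step's barrier by the rule is 11.0 kcal/mol plus 3.7 kcal/mol, which is 14.7 kcal/mol; the barrier computed in the conductor-like model of acetonitrile is 14.2 kcal/mol; the gap, 0.5 kcal/mol, lies inside the margin; the barrier in the gas phase, left as it is, lies 3.2 kcal/mol from the value computed in the conductor-like model of acetonitrile.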